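`C[C:5](=O)[O:9]/[CH:4]=[CH:2]\[C:1](c1ccccn1)=[O:8]>>C[C:5](=O)[O:8]/[C:1](c1ccccn1)=[CH:2]\[CH:4]=[O:9]`

`CC[C:1](=[O:8])/[CH:2]=[CH:4]\[O:9][C:5](C)=O>>CC/[C:1]([O:8][C:5](C)=O)=[CH:2]/[CH:4]=[O:9]`

One class holds both reactions shown: taken from left to right as drawn, either one is a 1,5-shift of an acyl group between the two oxygens of an enol ester of a 1,3-dicarbonyl compound.

A single group separates the two reactions: the 2-pyridyl member has a 2-pyridyl ring on C1, and the ethyl member has an ethyl group there. On the left-hand side of each reaction stands a ketone, with C1 doubly bonded to O8 and joined to the alkene carbon C2; the other alkene carbon, C4, carries O9, and O9 carries the acetyl group through its carbonyl carbon C5. On the right-hand side of each reaction, the acetyl group stands on O8, C1 and C2 are the alkene carbons, and C4 and O9 belong to an aldehyde. The right-hand side has the new bond O8-C5, and O9-C5 is lost. C1-C2 rises to a double bond, as does C4-O9; O8-C1 drops to a single bond, as does C2-C4. The changed group is bonded to C1 on both sides, through a ring carbon in the 2-pyridyl member and through a methylene carbon in the ethyl member. It stands on an atom whose bonds change, next to O8 and C2, and C4, O9 and C5 lie further off.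

The reaction energies compared come from the single level B3LYP-D3(BJ)/def2-SVP, for the gas phase; the four numbers rest on the structures optimised at B3LYP-D3(BJ)/def2-SVP, on which the harmonic frequencies are computed at the same level; a reaction energy is, for both members, the difference between the reactant and the product, each at its lowest located minimum, left-hand side subtracted from right-hand side; which member has the lower, that is the more negative, reaction energy is said only for differences above 1.0 kcal/mol; the zero-point-corrected energy of a molecule is its electronic energy together with what its harmonic vibrations hold at absolute zero.

In electronic energy, 2.0 kcal/mol is computed as the reaction energy of the 2-pyridyl member, 2.8 kcal/mol as that of the ethyl member: a difference of 0.8 kcal/mol, too close to call.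

The reaction energies in the zero-point-corrected energy are 1.5 kcal/mol (the 2-pyridyl member) and 2.6 kcal/mol (the ethyl member): a difference of 1.1 kcal/mol, and the 2-pyridyl member lies lower.

The difference, the ethyl member's reaction energy less the 2-pyridyl member's, is itself a reaction energy: that of a formal exchange, the ethyl member's reaction run forwards and the 2-pyridyl member's run backwards.

Between electronic energy and the zero-point-corrected energy the shifts in reaction energy are -0.5 kcal/mol for the 2-pyridyl member, -0.2 kcal/mol for the ethyl member; the difference between the two changes by 0.3 kcal/mol, from +0.8 kcal/mol to +1.1 kcal/mol.

For this class the count runs over 294 pairs, which draw on 224 reactions: by size, reaction energies shift by 0.3 kcal/mol in the median and differences change by 0.1 kcal/mol; eight in ten differences change by no more than 0.3 kcal/mol; a lower member can be named in electronic energy in 76 pairs: in the zero-point-corrected energy the same member is lower in 69, the other in none, and the call is too close in 7; this pair was itself counted.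

If the pair is a new one of this class, the difference in electronic energy serves as the estimate in the zero-point-corrected energy, to within 0.3 kcal/mol eight times out of ten; of the 76 ranked pairs the ranking survives in 69; the 0.1 kcal/mol of a difference compares with 0.3 kcal/mol for a reaction energy on its own: at least double; the accuracy of the harmonic treatment is not what these counts test.

In this pair the difference changes by 0.3 kcal/mol, within the rule's 0.3 kcal/mol; and a ranking is possible in the zero-point-corrected energy (the 2-pyridyl member lower) but not in electronic energy.

How often such an estimate holds was counted on some computed cases of the class; for further cases it may hold less often.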